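Which bonds change in the step drawn here, how high is its barrier, and what margin belongs on a further step of its class?

In `C[C:1]1=[CH:5][CH:3]=[C:7](c2cccnc2)[CH2:2][S:6](=O)(=O)[CH2:10]1>>C[C:1](/[CH:5]=[CH:3]\[C:7](c1cccnc1)=[CH2:2])=[CH2:10].O=[S:6]=O`, the sulfur S6 carries two oxygens and stands between two methylene carbons, C2 and C10; C2 is bonded to C7, which bears a pyridine ring attached through a carbon meta to the ring nitrogen, and C10 is bonded to C1, which bears a methyl group. The step drawn here, read from left to right, is a cheletropic loss of sulfur dioxide from a 2,7-dihydrothiepine 1,1-dioxide to a hexa-1,3,5-triene whose middle double bond is cis along the chain.

The reactant is one molecule with a seven-membered ring, and its ring atoms run S6, C2, C7, C3, C5, C1, C10 and back to S6. C5 and C3 each carry one hydrogen. C5-C1 and C7-C3 are the two ring double bonds, and C3-C5 is the single bond between them.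

Only two sigma bonds are cut, both at sulfur: C2-S6 breaks and C10-S6 breaks, in the same step. S6 then bears just its two oxygens and stands apart as sulfur dioxide. The other product is an open chain of six carbons from C2 to C10, with a methylene group at each end. C2-C7 rises to a double bond, C3-C5 rises to a double bond, and C1-C10 rises to a double bond. C7-C3 drops to a single bond, and C5-C1 drops to a single bond.

B3LYP-D3(BJ)/def2-SVP for energies, geometries and harmonic frequencies alike, an ideal gas at 298.15 K and 1 atm; in this class one molecule passes through the saddle point, and barriers count from the reactant at its lowest located minimum. To reach a free energy of activation the electronic barrier is corrected for zero-point energy, for thermal enthalpy and, through minus the temperature times its change, for entropy. A correction of -3.7 kcal/mol leads from this step's barrier of 22.7 kcal/mol in electronic energy to 19.0 kcal/mol in free energy. The entropy term alone comes to -1.5 kcal/mol: a single molecule keeps its translation and nearly all its rotation on the way to the saddle point. Among 109 steps of this class the correction runs from -4.7 kcal/mol to -3.1 kcal/mol in four cases of five, with -4.0 kcal/mol as its median; the step told here lies inside that range. A margin of 0.9 kcal/mol around the electronic barrier less 4.0 kcal/mol took in at least four in five of these steps: keep it for a further step. For this step the median correction gives 18.7 kcal/mol, the computed barrier 19.0 kcal/mol: a gap of 0.3 kcal/mol, inside the margin. On the same geometries the more reliable ωB97M-V/def2-TZVP gives this step an electronic barrier of 38.5 kcal/mol.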